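I look at the drawing: `Cl[C:5]1=[CH:3][CH:8]=[CH:1]C1.CCC[CH:4]=[O:9]>>CCC[C@H:4]1[C@@H:1]2C[C@@:5](Cl)([CH:3]=[CH:8]2)[O:9]1`. Chlorine sits on C5, one end of the diene in the five-membered ring. C1 is the other end of that diene, and a ring methylene joins C1 to C5. On the other partner, C4 carries a propyl group and O9 is its carbonyl oxygen.

As drawn, from left to right, this step is a hetero-Diels-Alder reaction of a diene with a heterodienophile.

I commit to the bonds now. C1-C4 forms. C5-O9 forms. C4-O9 drops to a single bond. C8-C3 rises to a double bond. C1-C8 drops to a single bond, and C3-C5 drops to a single bond.

How hard should this be? The forecaster reasoned that a carbonyl carrying only an alkyl group would be a poor partner for this ring formation. It reasoned that the orbital match with the diene would be worse than in an all-carbon case. The forecaster thought the ring would hold the diene ends close enough to keep the barrier from being extreme. The forecaster expected a barrier well above that of an all-carbon cycloaddition of this diene. The forecaster expected a moderately downhill step; it reasoned that the strong carbonyl pi bond would be lost. The forecaster thought that chlorine beside oxygen would add a small stabilising interaction in the product.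

Now I need numbers. Here, energies are given in electronic energy at ωB97M-V/def2-TZVP//B3LYP-D3(BJ)/def2-SVP in the gas phase and a barrier is counted from the separated molecules, unless something else is named.

For this saddle point, the calculation gives a barrier of 20.9 kcal/mol in electronic energy above the separated molecules at ωB97M-V/def2-TZVP//B3LYP-D3(BJ)/def2-SVP in the gas phase. The blind forecast of 27.0 kcal/mol for the barrier in electronic energy above the separated molecules at ωB97M-V/def2-TZVP//B3LYP-D3(BJ)/def2-SVP in the gas phase came out 6.1 kcal/mol too high.

I move the zero to the minimum at the reactant end, and there I find a barrier of 25.6 kcal/mol in electronic energy above the complex of the two partners at ωB97M-V/def2-TZVP//B3LYP-D3(BJ)/def2-SVP in the gas phase. I compare the same two zeros at the level of the geometry.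

Counted from the complex of the two partners the barrier in electronic energy at B3LYP-D3(BJ)/def2-SVP in the gas phase is 6.8 kcal/mol higher than counted from the separated molecules. One caution: in a basis of this size each partner borrows the other's basis functions once the two are close, which lowers the complex and the transition state by a few kcal/mol against the separated molecules (basis-set superposition).

Now I keep the structures and change the level. One set of structures, the saddle point and the minima on both sides as optimised at B3LYP-D3(BJ)/def2-SVP, gives a barrier in electronic energy above the separated molecules in the gas phase of 18.1 kcal/mol at B3LYP-D3(BJ)/def2-SVP, 20.8 kcal/mol at M06-2X/6-311+G(d,p), 22.1 kcal/mol at ωB97X-D/6-311+G(d,p), 21.0 kcal/mol at ωB97X-D/def2-SVP and 20.9 kcal/mol at ωB97M-V/def2-TZVP. I take the shifts one at a time. Going from B3LYP-D3(BJ)/def2-SVP to M06-2X/6-311+G(d,p)//B3LYP-D3(BJ)/def2-SVP, in electronic energy in the gas phase, raises the barrier, counted from the separated molecules, by 2.7 kcal/mol. Next, going from B3LYP-D3(BJ)/def2-SVP to ωB97X-D/6-311+G(d,p)//B3LYP-D3(BJ)/def2-SVP, in electronic energy in the gas phase, raises the barrier, counted from the separated molecules, by 4.0 kcal/mol. Then, going from B3LYP-D3(BJ)/def2-SVP to ωB97X-D/def2-SVP//B3LYP-D3(BJ)/def2-SVP, in electronic energy in the gas phase, raises the barrier, counted from the separated molecules, by 2.9 kcal/mol.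

Where does the step lead? The two sides differ by a reaction energy of -12.3 kcal/mol in electronic energy between the separate, relaxed molecules of the two sides at ωB97M-V/def2-TZVP//B3LYP-D3(BJ)/def2-SVP in the gas phase. The blind forecast of -14.0 kcal/mol for the reaction energy in electronic energy between the separate, relaxed molecules of the two sides at ωB97M-V/def2-TZVP//B3LYP-D3(BJ)/def2-SVP in the gas phase came out 1.7 kcal/mol too low, which counts as a hit. The path has a reaction energy of -7.6 kcal/mol in electronic energy between the minima at the two ends of the path at ωB97M-V/def2-TZVP//B3LYP-D3(BJ)/def2-SVP in the gas phase. It also shows a reaction energy of -1.9 kcal/mol in electronic energy between the minima at the two ends of the path at B3LYP-D3(BJ)/def2-SVP in the gas phase.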